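Look at the two molecules as drawn, `CC[C:7]#[N+:4][O-:8]` and `[CH2:9]=[CH:5]SC`. In the first, C7 carries an ethyl group and is joined to N4, which bears a formal positive charge; O8 beyond it bears the negative one. In the second, C5 carries the methylthio group, and C9 is a plain methylene end. Which bonds must change? C7-C5 forms and O8-C9 forms, and you arrive at `CC[C:7]1=[N:4][O:8][CH2:9][C@@H:5]1SC`, a ring of five atoms with the methylthio group on the carbon next to C7.

How high would you put the saddle point with no computer at hand? The forecaster reasoned that additions of this kind to simple alkenes set the range for the barrier. It thought that the sulfur substituent narrows the frontier gap, so the barrier should lie toward the low end of that range. For the reaction energy, the forecaster argued that two pi bonds are traded for two sigma bonds. It judged the new ring essentially unstrained, and it expected the loss of the high-energy dipole to add to the energy released.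

Now you need a convention: unless something else is named, an energy here is an electronic energy at ωB97M-V/def2-TZVP on geometries from B3LYP-D3(BJ)/def2-SVP in the gas phase, and a barrier is counted from the separated molecules. For this saddle point the calculation gives a barrier in electronic energy above the separated molecules at ωB97M-V/def2-TZVP//B3LYP-D3(BJ)/def2-SVP in the gas phase that comes to 16.0 kcal/mol. On the height of the climb: the blind forecast of 12.0 kcal/mol for the barrier in electronic energy above the separated molecules at ωB97M-V/def2-TZVP//B3LYP-D3(BJ)/def2-SVP in the gas phase was 4.0 kcal/mol too low. Across the whole step the computed result is a reaction energy of -47.4 kcal/mol in electronic energy between the separate, relaxed molecules of the two sides at ωB97M-V/def2-TZVP//B3LYP-D3(BJ)/def2-SVP in the gas phase. The blind forecast of -45.0 kcal/mol for the reaction energy in electronic energy between the separate, relaxed molecules of the two sides at ωB97M-V/def2-TZVP//B3LYP-D3(BJ)/def2-SVP in the gas phase was 2.4 kcal/mol too high.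

From where else can you count? The two partners form a complex on their way in, and from that zero you get a barrier in electronic energy above the complex of the two partners at ωB97M-V/def2-TZVP//B3LYP-D3(BJ)/def2-SVP in the gas phase that comes to 22.0 kcal/mol. What does the geometry's own level say on the distance between the two zeros? There, counted from the complex of the two partners the barrier in electronic energy at B3LYP-D3(BJ)/def2-SVP in the gas phase is 8.6 kcal/mol higher than counted from the separated molecules. The depth of the complex is no sharp number here: in a double-zeta basis close partners borrow each other's basis functions, and that lowers both the complex and the transition state by a few kcal/mol against the separated molecules.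

And what happens when the structures stay fixed and the level changes? Side by side, keeping the structures of the saddle point and of the minima on both sides as B3LYP-D3(BJ)/def2-SVP gave them, the barrier in electronic energy above the separated molecules in the gas phase is 11.1 kcal/mol at B3LYP-D3(BJ)/def2-SVP, 17.8 kcal/mol at B3LYP/6-31G(d), 14.4 kcal/mol at B3LYP-D3(BJ)/def2-TZVP and 16.0 kcal/mol at ωB97M-V/def2-TZVP. Against the geometry's own level, going from B3LYP-D3(BJ)/def2-SVP to B3LYP/6-31G(d)//B3LYP-D3(BJ)/def2-SVP, in electronic energy in the gas phase, raises the barrier, counted from the separated molecules, by 6.7 kcal/mol. Likewise, going from B3LYP-D3(BJ)/def2-SVP to B3LYP-D3(BJ)/def2-TZVP//B3LYP-D3(BJ)/def2-SVP, in electronic energy in the gas phase, raises the barrier, counted from the separated molecules, by 3.3 kcal/mol.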